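Look at what sits around the reacting atoms in `[CH:2](=[CH2:4])CN(c1ccc(OC(=O)c2ccccc2)c([c:8]1)C(=O)OC)C(=O)c1cccc2c1nc([nH]2)-c1ccncc1>>c12nc([nH]c1cccc2C(=O)N1C[CH:2][CH2:4][c:8]2c(c(ccc21)OC(c1ccccc1)=O)C(=O)OC)-c1ccncc1`. C8 is the ring carbon with the open valence. One neighbour of C8 carries the methyl ester, and the other carries the amide nitrogen. That nitrogen holds an allyl group, whose terminal methylene is C4 and whose inner carbon is C2, with a double bond between them. The same nitrogen also holds the acyl group with the benzimidazole and pyridine rings, and a benzoyloxy group sits on the ring carbon next to the ester. As drawn, the step is a six-membered ring closure by an aryl radical onto an allyl group.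

The bookkeeping is short. C4-C8 forms, C4-C2 becomes single, and in the product the open valence sits on C2. No bond breaks as drawn. How close are C4 and C8 at the saddle point, and how much has C4-C2 stretched there? How large is the barrier, and where does the step finish in energy?

The transition state has C4-C8 measuring 2.36 Å in the transition state and C4-C2 at 1.34 Å in the transition state. Set against that, the drawn double bond has C4-C2 measuring 1.32 Å at the reactant end of the path. The new ring in the product has C4-C8 of length 1.51 Å at the product end and C4-C2 at 1.49 Å at the path's end.

Now for the energy: counting starts at the minimum at the start of the path, with gas-phase electronic energy. Both energies and geometries rest on OrbMol v2 (a neural network potential). The step has a barrier of 2.7 kcal/mol. Its energy balance comes out as a reaction energy of -37.7 kcal/mol, between the path's two minima. The path began from one initial conformer. The potential stands in for ωB97M-V/def2-TZVPD.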